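Start with what the drawings alone allow. The methyl member begins as `C[c:5]1o[c:8](O)[cH:4][c:1]1C`, a five-membered ring with one oxygen atom in it. C8 bears a hydroxy group, C4 bears a hydrogen, C5 bears a methyl group, and C1 bears a second methyl group. The whole change reads `C[c:5]1o[c:8](O)[cH:4][c:1]1C>>C[C@@:5]12O[C@:8]1(O)[CH:4]=[C:1]2C`. The bond C8-C5 forms across the ring, and both of these carbons are already joined to the ring oxygen, so a three-membered ring closes inside the product `CC1=C[C@@]2(O)O[C@@]12C`. The hydroxy member, `C[c:5]1o[c:8](O)[cH:4][c:1]1O`, is the same molecule except at C1, where a hydroxy group stands in place of the methyl group; it ends as `CC12OC1(O)C=C2O`.

Where does the varied group sit? C1 takes no part in the new bond. It is the direct neighbour of C5, one end of that bond, and it is separated from C8 by C4.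

What has to be known, then? How high is each barrier? What charge sits on the two carbons that join, at the nearer one and at the remoter one? Where does each step end?

An energy means nothing until its terms are fixed: the level is ωB97M-V/def2-TZVP//B3LYP-D3(BJ)/def2-SVP in the gas phase and the energies are given in electronic energy, unless something else is named; a barrier is counted from the minimum at the reactant end of the path. With that settled, the calculation finds that from the methyl member to the hydroxy member the barrier in electronic energy above the minimum at the reactant end of the path at ωB97M-V/def2-TZVP//B3LYP-D3(BJ)/def2-SVP in the gas phase goes down by 11.6 kcal/mol, from 88.9 kcal/mol to 77.3 kcal/mol.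

Next comes the position of the saddle point along the path, where the transition state is early in both members.

Charges need their definition too: the charges are IAO charges and the bond orders are of Wiberg's kind, in the IAO basis, at B3LYP-D3(BJ)/def2-SVP. C5 is the end of the new bond that adjoins the varied position, and there the charge on C5 at the transition state of the hydroxy member, 0.04 e, is more positive than that at the transition state of the methyl member, 0.01 e. C8 is the other end, with C4 between it and the varied group, and the charge on C8 at the transition state of the methyl member, 0.54 e, and that at the transition state of the hydroxy member, 0.54 e, are about the same.

Where does each step come to rest? In the computed end points, the reaction energy in electronic energy between the minima at the two ends of the path at ωB97M-V/def2-TZVP//B3LYP-D3(BJ)/def2-SVP in the gas phase for the hydroxy member, 56.5 kcal/mol, is lower than that for the methyl member, 62.4 kcal/mol.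

One check remains: what do the barriers look like at the level of the geometries themselves? There the optimised structures yield a barrier of 91.3 kcal/mol in electronic energy above the minimum at the reactant end of the path at B3LYP-D3(BJ)/def2-SVP in the gas phase for the methyl member. The other reactant shows a barrier of 80.2 kcal/mol in electronic energy above the minimum at the reactant end of the path at B3LYP-D3(BJ)/def2-SVP in the gas phase for the hydroxy member.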